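`C[C:4]([CH3:2])=[C:1](C)/[CH:7]=[N:5]/c1cc(F)cc(F)c1`

The imine nitrogen N5 carries a difluorophenyl ring and is double-bonded to C7, which bears one hydrogen. C7 is joined to C1, and C1 carries a methyl group and is double-bonded to C4. C4 in turn carries two methyl groups, and one of them, C2, holds H2. The step as drawn is `C[C:4]([CH3:2])=[C:1](C)/[CH:7]=[N:5]/c1cc(F)cc(F)c1>>C[C:4](=[CH2:2])/[C:1](C)=[CH:7]\[NH:5]c1cc(F)cc(F)c1`. The step drawn here, read from left to right, is a [1,5] sigmatropic shift of hydrogen from a methyl group, cis to the imine carbon and facing the lone pair of nitrogen, to the nitrogen of a 1-azadiene, giving a dienamine. H2-C2 breaks and H2-N5 forms. C2-C4 rises to a double bond, C1-C7 rises to a double bond, C4-C1 drops to a single bond and C7-N5 drops to a single bond. In the dienamine `[CH2:2]=[C:4](C)/[C:1](C)=[CH:7]\[NH:5]c1cc(F)cc(F)c1`, C4 bears a methylene end, and N5 bears the former H2 and the ring.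

What could one anticipate from this drawing alone? One would expect the carbon-hydrogen bond at C2 to loosen as the bond to N5 forms, in a single pericyclic event. The forecaster reasoned that the hydrogen would have to bridge the two ends of the chain and that a strong carbon-hydrogen bond would have to partly break. The forecaster thought that nitrogen would help a little as the acceptor of the hydrogen. The forecaster argued that the difluorophenyl ring would lower the basicity of N5 somewhat and work against that help. From these points the forecaster inferred a definite height for the barrier. The forecaster expected a central transition state, with the hydrogen roughly midway between C2 and N5. It expected the breaking and forming bonds to change together. It expected one stage along the whole path.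

Throughout, unless something else is named, an energy here is an electronic energy at B3LYP-D3(BJ)/def2-SVP in the gas phase and a barrier is counted from the minimum at the reactant end of the path. By bond order is meant the Wiberg bond order in the IAO basis.

For H2 and its two bonds, 26% of the way along the stretch of the path in which the bonds change, the electronic energy at B3LYP-D3(BJ)/def2-SVP in the gas phase lies 15.4 kcal/mol above the minimum at the reactant end of the path; H2-N5 measures 1.64 Å (bond order 0.14), H2-C2 measures 1.14 Å (0.77). Where does the transition state lie? The transition state is reached at 45% of the stretch of the path in which the bonds change. As for its position, the blind forecast that the transition state would be central holds: the two forming and breaking bonds have made 50% of their change in bond order at the transition state, on average: by that measure (under 40% early, over 60% late) it is central; where it lies on the way, in per cent of the stretch, is another measure.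

How high is that point? The calculation gives a barrier that comes to 27.7 kcal/mol in electronic energy above the minimum at the reactant end of the path at ωB97M-V/def2-TZVP//B3LYP-D3(BJ)/def2-SVP in the gas phase. The path itself carries a barrier that comes to 23.4 kcal/mol in electronic energy above the minimum at the reactant end of the path at B3LYP-D3(BJ)/def2-SVP in the gas phase. The blind forecast of 33.0 kcal/mol for the barrier in electronic energy above the minimum at the reactant end of the path at B3LYP-D3(BJ)/def2-SVP in the gas phase proved 9.6 kcal/mol too high.

Do the two bonds to H2 change together, or one after the other? At the transition state, H2-C2 and H2-N5 are about equally far along. H2-C2 reaches half of its change at 44% of the stretch of the path in which the bonds change, and H2-N5 reaches half of its change at 46% of that stretch. The sequence: the blind forecast that the two bonds would change together along the path is left without a verdict here. The forecast that the path would run in one stage holds: the path has a single stage.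

Then, for H2-N5 and H2-C2, 96% of the way along the stretch of the path in which the bonds change, the electronic energy at B3LYP-D3(BJ)/def2-SVP in the gas phase lies 6.3 kcal/mol above the minimum at the reactant end of the path; H2-N5 measures 1.02 Å (bond order 0.82), H2-C2 measures 1.91 Å (0.06). The point at 96% of that stretch is not the path's end: its energy stands 6.9 kcal/mol above the minimum at the product end of the path. The step comes out with a reaction energy of -0.6 kcal/mol in electronic energy between the minima at the two ends of the path at B3LYP-D3(BJ)/def2-SVP in the gas phase.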